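`[c:2]1([NH:1]C(=O)OCc2c(cccc2Cl)F)[c:4]([n:7]oc1)-[c:6]1[c:5](ccc[c:3]1[Cl:9])Cl` That is molecule A. I begin at the benzyl end, on the ring with fluorine and chlorine. I walk through the methylene and the carbamate oxygen to the carbonyl, then on to N1. N1-C2 puts me on an isoxazole. C2 is bonded to C4, and C4-C6 leads out to a dichlorophenyl ring. That bond is my axis.

The step, each time, is a rotation around the bond between two aromatic rings, by way of the flat form. I keep that picture for each drawing. Behind the geometries and energies stands OrbMol v2 (a neural network potential). Now I read the atoms around the axis. Of the four atoms beside the axis of molecule A, C2 bears a nitrogen substituent, N7 is bare, C5 bears a chlorine and C3 bears a chlorine.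

`c1(CC)[c:16]([c:14]([n:11]o1)-[c:13]1[c:10](Cl)ccc[c:12]1[Cl:15])COc1ccc([C@@]2(C#N)[C@@H](c3ccc(C(O)=O)cc3)C2)c(Cl)c1` That is molecule B. I begin at the carboxylic acid, which sits on a benzene ring. That ring hangs on a cyclopropane. I step to the neighbouring cyclopropane carbon, which holds a nitrile and a chlorinated benzene ring. An ether oxygen on that ring leads to a methylene, and the methylene lands on C16 of an isoxazole. An ethyl group sits on the same ring. C16 is bonded to C14, and C13-C14 is the axis, leading to a dichlorophenyl ring. Next to the axis of molecule B, C16 bears a methylene carbon, N11 is bare, C12 bears a chlorine and C10 bears a chlorine.

`C1CCCC1[NH:24][c:21]1[c:18]([n:19]c2n1cc(Br)cc2)-[c:17]1[c:20](Cl)c(O)cc[cH:22]1` That is molecule C. I begin on the cyclopentyl ring. It holds N24, and N24-C21 takes me onto the imidazole part of a fused imidazopyridine, with bromine on its pyridine part. C21 is bonded to C18, and C18-C17 is the axis, leading to a phenol ring. Next to the axis of molecule C, C21 bears a nitrogen substituent, N19 is bare, C20 bears a chlorine and C22 bears a hydrogen.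

How do the barriers rank?

Gas-phase electronic energy is meant, measured from the first minimum. For the first drawing I find a barrier of 20.5 kcal/mol for molecule A. Each barrier comes from one starting conformer only. I follow that turn atom by atom. At the top of the barrier C2 of molecule A faces C3 and N7 faces C5. The group joined through N1-C2 of molecule A turns as well. In the starting form the twist of one ring against the other of molecule A is about 70°, at the top of the barrier 3°, in the final form about 75°. At the top of the barrier, where C2 of molecule A meets C3, H1···Cl9 is down to 2.73 Å. The end of molecule A lies 1.1 kcal/mol above the start. One transition state was computed for each molecule, and more may exist.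

I move to the second drawing and read a barrier of 25.9 kcal/mol for molecule B. Going through the plane brings C12 of molecule B past N11 and C10 past C16. The twist of one ring against the other of molecule B moves from about 65° through 13° at the top of the barrier to about 65°. At the top of the barrier, where C12 of molecule B meets N11, Cl15···N11 is down to 2.72 Å. The end minus the start of molecule B is 0.0 kcal/mol, too little to call one the lower. The potential was trained to match ωB97M-V in def2-TZVPD.

The last drawing gives me a saddle point 5.1 kcal/mol above the start for molecule C. Going through the plane brings C21 of molecule C past C22 and N19 past C20. At the top of the barrier the angle between the two ring planes of molecule C comes to 8°; it is about 60° in the starting form and about 65° in the final form. Where C21 of molecule C passes C22, the nearest approach is N24···H22 at 2.24 Å. Counted from the start, the final form of molecule C is 2.9 kcal/mol higher.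

I line up my numbers. From the lowest barrier to the highest the order is molecule C, molecule A, molecule B. Then I look back at the drawings and their different substituents. These are different molecules, so a gap in barrier need not come from the axis alone.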